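Which bonds have to be made and broken in `COC(OC)OC(=O)[N:2]=[S@:1](C)[CH2:4][CH3:6]>>[CH2:6]=[CH2:4].COC(OC)OC(=O)[NH:2][S:1]C`? H6-N2 forms, while H6-C6 and C4-S1 break.

The step drawn here, read from left to right, is a syn elimination of a sulfilimine over five centres, the nitrogen taking the beta hydrogen, giving an alkene and a sulfenamide.

What is the molecule on the left? `[CH3:6][CH2:4][S@@:1](C)=[N:2]C(=O)OC(OC)OC` is a sulfilimine. S1 is joined to N2 by a bond drawn double, and it carries a methyl group and an ethyl group made up of C4 and C6. C4 is the methylene end of that ethyl group, bonded to S1, and C6 is its methyl end, with H6 as one of three hydrogens. N2 bears the carbonyl carbon of a carbamate, whose ester oxygen leads to a carbon with two methoxy groups and one hydrogen. S1 is drawn with a defined configuration.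

What stands on the right? C4 and C6 make up `[CH2:6]=[CH2:4]`, which is ethene, and C6-C4 rises to a double bond. Each of these two carbons ends with two hydrogens. The other product is `COC(OC)OC(=O)[NH:2][S:1]C`, the sulfenamide, in which the former H6 sits on N2 and the nitrogen-sulfur bond is drawn single. S1 carries no configuration mark there.

Which atoms are the five centres? They are N2, S1, C4, C6 and H6.

Throughout this class one molecule becomes two; the two reaction energies told here are taken between the separate, relaxed molecules of the two sides, as the product side's energy less the reactant side's; a single level serves throughout, B3LYP-D3(BJ)/def2-SVP in the gas phase, for geometries and harmonic frequencies too; free energies are for ideal gases at 298.15 K, each species at 1 atm; the entropy term of a correction is minus that temperature times the change of entropy, so a loss of entropy gives it a plus sign.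

A correction of -13.6 kcal/mol leads from this step's reaction energy of -5.0 kcal/mol in electronic energy to -18.6 kcal/mol in free energy.

One molecule ends as two, so vibration has turned into free motion: the entropy term alone comes to -12.1 kcal/mol; zero-point energy and thermal enthalpy make up the other -1.5 kcal/mol of the correction.

Taking every class together, over 8,900 computed steps in which one molecule becomes two, none larger than 27 non-hydrogen atoms, the middle one of the corrections is -15.2 kcal/mol; four in five stay between -17.1 kcal/mol and -13.4 kcal/mol; where no class is known, the rule by the count of molecules serves: take 15.2 kcal/mol off the electronic reaction energy and keep a margin of 1.9 kcal/mol. The margin is too narrow for some kinds of splitting, though, which take off about 18 kcal/mol.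

Counting this class alone, 95 steps give a median correction of -13.7 kcal/mol, four in five between -15.0 kcal/mol and -13.3 kcal/mol; the step told here stands inside that range.

The class's rule gives a further step's reaction energy in free energy as its electronic reaction energy less 13.7 kcal/mol, and its margin is 1.3 kcal/mol, and at least four in five of the counted corrections lie that near the median; what the margin covers is the correction's spread, not the error of a reaction energy.

The rule by the count of molecules, worked on this step, gives -20.2 kcal/mol where the calculation has -18.6 kcal/mol: 1.6 kcal/mol apart, inside that rule's margin of 1.9 kcal/mol.

The class's rule yields -5.0 kcal/mol less 13.7 kcal/mol, that is -18.7 kcal/mol, and leaves 0.1 kcal/mol to the computed -18.6 kcal/mol: inside the class's margin of 1.3 kcal/mol; on this step the class's rule is the closer of the two.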